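What happens when this open-chain ether reacts with itself, and how high is the barrier?

Look at the groups around the reacting atoms in the drawing: `C/[CH:1]=[CH:9]/COC/[CH:4]=[CH:6]/[CH:5]=[CH2:7]>>C[C@@H:1]1[CH2:7][CH:5]=[CH:6][C@H:4]2COC[C@H:9]21`. The step drawn here, read from left to right, is an intramolecular Diels-Alder reaction.

The reactant has one oxygen atom in its chain, with a methylene group on each side of it. One of these methylene groups is attached to C4, which starts a conjugated run of four carbons: C4, C6, C5 and C7. Double bonds join C4 to C6 and C5 to C7, and a single bond joins C6 to C5. C4 bears one hydrogen and the chain to the oxygen, C6 and C5 bear one hydrogen each, and C7 is a terminal methylene carbon with two hydrogens. The other methylene group is attached to C9, one carbon of a second, separate double bond, C1-C9. C9 bears one hydrogen, and C1 bears one hydrogen and a methyl group. The double bonds C4-C6 and C1-C9 are both drawn trans. Three atoms therefore link C4 to C9: methylene, oxygen, methylene.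

Two bonds form. The new bond C4-C9 joins the two carbons that carry this link, and the new bond C7-C1 joins the methylene end to the carbon that bears the methyl group. C6-C4, C7-C5 and C1-C9 each drop to a single bond, and C5-C6 rises to a double bond.

The product has two new rings sharing the C4-C9 bond: a six-membered ring of carbon atoms whose one double bond is C5-C6, and a five-membered ring that holds the oxygen. C1, C4 and C9 are now stereocentres with one hydrogen each, C1 still bears its methyl group, and C7 is a ring methylene.

Counted from the reactant at its lowest located minimum; in this class one molecule passes through the saddle point; all at B3LYP-D3(BJ)/def2-SVP, geometries and harmonic frequencies too, as an ideal gas at 298.15 K and 1 atm. Added here are the changes in zero-point energy and thermal enthalpy and the entropy term, which is minus the temperature times the change in entropy. A correction of +4.3 kcal/mol leads from 24.0 kcal/mol in electronic energy to 28.3 kcal/mol in free energy. One molecule keeps its translation and nearly all its rotation: the entropy term alone comes to +4.7 kcal/mol. 338 reactions counted for the class: a median correction of +4.1 kcal/mol, four in five between +2.8 kcal/mol and +5.1 kcal/mol; here it lies inside that range. Among these reactions a correction of +4.1 kcal/mol brought the electronic barrier to the one in free energy, within a margin of 1.3 kcal/mol, in at least four cases in five. For this reaction the sum is 28.1 kcal/mol, the computed barrier 28.3 kcal/mol: a gap of 0.2 kcal/mol, inside the margin.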